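One change only: the methylene of the aldehyde carries a 3-fluorophenyl group in one member and a dimethylcarbamoyl group in the other. The diene is the same in both, `C=C/C=C/F`, and the two aldehydes are `O=CCc1cccc(F)c1` and `CN(C)C(=O)CC=O`. Written out with labels, the 3-fluorophenyl reaction is `F/[CH:4]=[CH:1]/[CH:8]=[CH2:5].Fc1cccc(C[CH:7]=[O:6])c1>>Fc1cccc(C[C@H:7]2[CH2:5][CH:8]=[CH:1][C@@H:4](F)[O:6]2)c1`, and the dimethylcarbamoyl reaction carries the same labels on its reacting atoms.

Reading the drawing: C5-C7 forms and C4-O6 forms, and a six-membered ring closes through O6. C7-O6 drops to a single bond, C5-C8 drops to a single bond, C1-C4 drops to a single bond, and C8-C1 rises to a double bond. The varied group stands on no reacting atom. It hangs on the methylene attached to C7, one carbon away from that aldehyde carbon.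

Open questions for later me: what does the swap do to the barrier? How far has each new bond come in each member, and how evenly do the two change? What charge sits on O6? Where does the step end?

Barrier to begin with. Unless something else is named, an energy here is an electronic energy at ωB97M-V/def2-TZVP on geometries from B3LYP-D3(BJ)/def2-SVP in the gas phase and a barrier is counted from the separated molecules. Going from the dimethylcarbamoyl member to the 3-fluorophenyl member raises the barrier in electronic energy above the separated molecules at ωB97M-V/def2-TZVP//B3LYP-D3(BJ)/def2-SVP in the gas phase by 1.1 kcal/mol, from 19.4 kcal/mol to 20.5 kcal/mol.

Now each member's transition state: the reacting atoms form a ring of six atoms, endo, in the 3-fluorophenyl member and in the dimethylcarbamoyl member. Charges are IAO charges and bond orders are Wiberg bond orders in the IAO basis, at B3LYP-D3(BJ)/def2-SVP. The transition state is early in both members. Across the pair, the two members are about the same in the mean share of their change in bond order that the two forming bonds have made, the charge on C5, the charge on C4 and the charge on C7, all at the transition state.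

The group hangs one carbon away from C7. The bond to ask about is C5-C7, then C4-O6. In the amide case, C5-C7 is further along than C4-O6 at the transition state of the dimethylcarbamoyl member.

How evenly do the two forming bonds move? The synchronicity at the transition state of the dimethylcarbamoyl member, 0.73, is smaller than that at the transition state of the 3-fluorophenyl member, 0.79.

Then the aldehyde oxygen, the atom that takes the bond to C4. The charge on O6 at the transition state of the 3-fluorophenyl member, -0.46 e, is more positive than that at the transition state of the dimethylcarbamoyl member, -0.49 e.

On to the end of the step, the ring as drawn. The reaction energy in electronic energy between the separate, relaxed molecules of the two sides at ωB97M-V/def2-TZVP//B3LYP-D3(BJ)/def2-SVP in the gas phase for the 3-fluorophenyl member, -35.5 kcal/mol, is higher than that for the dimethylcarbamoyl member, -37.5 kcal/mol.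

I keep a second pair of barriers beside the first: the barrier in electronic energy above the separated molecules at B3LYP-D3(BJ)/def2-SVP in the gas phase for the dimethylcarbamoyl member, 12.6 kcal/mol, is lower than that for the 3-fluorophenyl member, 15.3 kcal/mol.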